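Start with the groups that sit beside each moving bond, and read them off the drawing atom by atom. The origin of both geometries and energies is OrbMol v2, a neural network potential.

Take `FC(F)(c1cccc(c1)CN1[C@H]([CH2:4][N:2]([C:6]([CH:1]2CCNCC2)=[O:3])[CH2:5]C1=O)CCc1ccccc1)F`, molecule A. Its carbonyl carbon C6 carries O3 and C1, and C1 is a ring carbon of a piperidine whose nitrogen bears a hydrogen. N2 belongs to a piperazinone ring, where C5 stands next to the ring carbonyl and C4 next to the ring carbon bearing a phenylethyl chain. The amide nitrogen of that ring holds a benzyl group with a trifluoromethyl substituent. The side of O3 of molecule A is held by C4 in the form it leaves and by C5 in the form it reaches. A turn about C6-C1 of molecule A comes with the motion.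

Now `O=C(N(C)[C@@H]1c2nc(C(NCc3ccc(cc3)F)=O)c(O)c(=O)n2CC1)[C:7](=[O:8])[N:11]([CH3:9])[CH3:10]`, molecule B. Here C7 carries O8 and another carbonyl carbon, and N11 sits outside any ring, with the methyl groups C9 and C10 as its carbon partners beside C7. Beyond the neighbouring carbonyl lies a nitrogen with its own methyl group, attached to a fused ring system that carries a hydroxy group and a fluorobenzyl amide. The side of O8 of molecule B is held by C9 in the form it leaves and by C10 in the form it reaches.

Last comes `c1cccc[c:14]1[C:17](=[O:16])[N:15]1[CH2:13]CN(c2nc(N)c3c(cc(OC)c(c3)OC)n2)[C@@H]2CCCC[C@@H:12]21`, molecule C. Its C17 carries O16 and a phenyl ring through C14. N15 sits in a piperazine ring fused to a cyclohexane ring, with C12 as a fusion carbon and C13 as a methylene carbon. The far nitrogen of the piperazine ring is attached to a quinazoline with an amino group and methoxy groups. The side of O16 of molecule C is held by C12 in the form it leaves and by C13 in the form it reaches. C17-C14 of molecule C turns as well on the way. Each shows a turn about the bond from carbon to nitrogen in a tertiary amide.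

What does the moving bond do on the way? C6-N2 of molecule A goes from 1.38 Å in the form it leaves to 1.44 Å at the saddle and to 1.38 Å in the form it reaches. In the form it leaves C7-N11 of molecule B is 1.34 Å, at the saddle point 1.43 Å, in the form it reaches 1.34 Å. C17-N15 of molecule C reads 1.43 Å at the transition state, against 1.37 Å in the form it leaves and 1.38 Å in the form it reaches. OrbMol v2 was trained to match ωB97M-V/def2-TZVPD.

How do the barriers rank? Barriers count from the first minimum, as gas-phase electronic energy. You find a 10.9 kcal/mol barrier for molecule C and a climb of 16.0 kcal/mol to the saddle point for molecule A. Then comes a 21.0 kcal/mol barrier for molecule B. One starting conformer of each molecule was followed.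

And where does each step end? The step of molecule C ends 1.9 kcal/mol above its start. The end of molecule A lies 2.9 kcal/mol above the start. The end minus the start of molecule B is 0.1 kcal/mol, too little to call one the lower. Ranked by rising barrier: molecule C, molecule A, molecule B.

Read that order beside the drawings: a phenyl ring on C17, a piperidine carbon on C6, a carbonyl carbon on C7. These are different molecules, so a gap in barrier need not come from the axis alone. The nitrogen partners differ as well, with ring carbons in molecules A and C and methyl groups in molecule B. Each molecule has a single located transition state here, and others may exist.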